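The ring of `COC(OC)c1ccc([C:9]2=[CH:8][C:6](=[O:4])[C:1](=[O:10])[O:5]2)cc1` has five members: O5, C9, C8, C6 and C1. Two carbonyl groups stand next to each other in it: C1 bears O10 and C6 bears O4. C1 is also bonded to the ring oxygen O5, and O5 is bonded to C9. C9 and C8 are joined by the ring double bond, and C8 bears one hydrogen. C9 also carries a benzene ring, and the para position of that ring bears a dimethoxymethyl group. The reaction as drawn is `COC(OC)c1ccc([C:9]2=[CH:8][C:6](=[O:4])[C:1](=[O:10])[O:5]2)cc1>>COC(OC)c1ccc([C:9]([CH:8]=[C:6]=[O:4])=[O:5])cc1.[C-:1]#[O+:10]`. As drawn, from left to right, this step is a loss of carbon monoxide from a furan-2,3-dione to an alpha-oxoketene.

Two bonds break, O5-C1 and C1-C6, and both end at C1. C1 leaves with O10 as carbon monoxide. O5 stays on C9 as a ketone oxygen, while C8, C6 and O4 end up as the ketene unit. In the drawing O5-C9 rises to a double bond, C6-C8 rises to a double bond, C1-O10 rises to a triple bond and C8-C9 drops to a single bond.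

The forecaster judged the bond between the two carbonyl carbons to be the weakest link. It reasoned that C1-C6 should stretch first and furthest. O5-C1 was thought to lag because the oxygen lone pairs would still hold the departing carbon. The path should then run in two stages, with C1-C6 stretching in the earlier stage and O5-C1 letting go in the later one. The forecaster expected a central transition state. It reasoned that conjugation with the aryl ring would lower the barrier somewhat.

Barriers are counted from the minimum at the reactant end of the path; unless something else is named they are given in electronic energy, in the gas phase, at B3LYP-D3(BJ)/def2-SVP. By bond order is meant the Wiberg bond order in the IAO basis, by charge the IAO charge. The bonds to watch are O5-C1 and C1-C6, the two that tie C1 into the ring. At C1, 23% into the stretch of the path in which the bonds change, the electronic energy at B3LYP-D3(BJ)/def2-SVP in the gas phase stands at 20.9 kcal/mol above the minimum at the reactant end of the path; O5-C1 is 1.79 Å long (bond order 0.53), C1-C6 is 1.77 Å long (0.69).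

Where does the transition state lie? The transition state comes at 49% of the stretch of the path in which the bonds change. The blind forecast that the transition state would be central does not hold: judged by how far the bond changes have come, the transition state is late.

How high is the saddle point? In the calculation the climb comes to a 28.7 kcal/mol barrier in electronic energy above the minimum at the reactant end of the path at B3LYP-D3(BJ)/def2-SVP in the gas phase. Beside it stands a 28.4 kcal/mol barrier in electronic energy above the minimum at the reactant end of the path at ωB97M-V/def2-TZVP//B3LYP-D3(BJ)/def2-SVP in the gas phase. The blind forecast of 29.0 kcal/mol for the barrier in electronic energy above the minimum at the reactant end of the path at B3LYP-D3(BJ)/def2-SVP in the gas phase lies 0.3 kcal/mol over the calculated value and counts as a hit.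

Which of the two bonds at C1 changes sooner? O5-C1 is half changed at 27% of the stretch of the path in which the bonds change, and C1-C6 is half changed at 43% of that stretch. At the transition state, O5-C1 is further along than C1-C6. For the sequence, the blind forecast that C1-C6 would change before O5-C1 along the path does not hold: along the path C1-C6 lags behind O5-C1. As for the shape of the path, the forecast that the path would run in two stages does not hold: the path runs in one stage.

Once more at C1, 76% into the stretch of the path in which the bonds change, the electronic energy at B3LYP-D3(BJ)/def2-SVP in the gas phase stands at 26.2 kcal/mol above the minimum at the reactant end of the path; O5-C1 is 2.31 Å long (bond order 0.12), C1-C6 is 2.44 Å long (0.12). At 76% of that stretch the path is not yet at its end: the energy there lies 6.6 kcal/mol above the minimum at the product end of the path. For the whole step the calculation gives a reaction energy in electronic energy between the minima at the two ends of the path at B3LYP-D3(BJ)/def2-SVP in the gas phase that comes to 19.6 kcal/mol.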